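Begin where the forecaster began. It could see the structures, the bonds that change, the level, the medium and what was asked. It could see no number of the calculation: no energy, no distance, no charge. Sit in the same seat for a moment and read the drawing as it did. Here is the step: `c1ccc([C:4]#[N+:2][CH2-:3])cc1.CCOC[C:1]#[CH:8]>>CCOC[C:1]1=[CH:8][C:4](c2ccccc2)=[N:2][CH2:3]1`.

As drawn, from left to right, this step is a 1,3-dipolar cycloaddition of a nitrile ylide to an alkyne.

Partner A is `[CH2-:3][N+:2]#[C:4]c1ccccc1`, which bears N2, C3 and C4, and partner B is `[CH:8]#[C:1]COCC`, which bears C1 and C8.

What is on the page? Follow the chain in partner A. C3 is a methylene end with a formal negative charge, N2 carries a formal positive charge, and C4 stands on the far side of N2 with the phenyl group on it. In partner B you have a triple bond between C1 and C8. C8 is the terminal carbon and carries a hydrogen, while C1 carries the ethoxymethyl group. Which bonds must form? C4-C8 forms, and C3-C1 forms. The triple bond of partner B appears as a double bond in the product, and so does the N2-C4 triple bond of partner A. The product as drawn holds a five-membered ring with one nitrogen in it.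

Now the reasoning from those structures. The forecaster reasoned that this dipole should be very reactive. It expected little reorganisation on the way to the saddle point. It thought the triple bond would be only modestly electrophilic. The forecaster concluded that the nucleophilic character of the dipole should carry the reaction, and it expected a low barrier.

What about the two new bonds? The forecaster pictured C3 as the nucleophilic end of partner A, probably mistakenly, since in a nitrile ylide of this kind that end is usually the nitrile carbon, C4. It reasoned that C3-C1 should therefore be the shorter forming bond at the saddle point. On that same premise, C4, with the phenyl ring on it, should be the less nucleophilic end, and C4-C8 should stay noticeably longer.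

And the look of the transition state? The forecaster reasoned that two new bonds and a stable ring should release a great deal of energy. It concluded that the transition state should be early.

Now turn to the calculation. How high is the climb? Energies are given in electronic energy at ωB97M-V/def2-TZVP//B3LYP-D3(BJ)/def2-SVP in the gas phase, unless something else is named, and a barrier is counted from the separated molecules. The drawn step as a whole comes with a reaction energy of -98.0 kcal/mol in electronic energy between the separate, relaxed molecules of the two sides at ωB97M-V/def2-TZVP//B3LYP-D3(BJ)/def2-SVP in the gas phase. What goes into the barrier? Distort each partner into its transition-state shape, then let the two interact. The 9.0 kcal/mol of electronic energy to distort partner A, the 6.7 kcal/mol of electronic energy to distort partner B and the electronic interaction energy of -10.6 kcal/mol between them add up to the barrier of 5.1 kcal/mol in electronic energy above the separated molecules at B3LYP-D3(BJ)/def2-SVP in the gas phase. Now change the surroundings for a moment: going from the gas phase to the SMD (solvation model based on density) continuum model of acetonitrile at B3LYP-D3(BJ)/def2-SVP, in electronic energy, raises the barrier, counted from the separated molecules, by 1.1 kcal/mol. And the choice of functional? On the geometries optimised at B3LYP-D3(BJ)/def2-SVP, the saddle point's and those of the minima on both sides, the barrier in electronic energy above the separated molecules in the gas phase comes to 5.1 kcal/mol at B3LYP-D3(BJ)/def2-SVP, 5.5 kcal/mol at PBE0-D3(BJ)/def2-TZVP, 7.5 kcal/mol at ωB97X-D/def2-SVP, 9.0 kcal/mol at ωB97X-D/def2-TZVP and 8.2 kcal/mol at ωB97M-V/def2-TZVP. The blind forecast of 9.0 kcal/mol for the barrier in electronic energy above the separated molecules at ωB97M-V/def2-TZVP//B3LYP-D3(BJ)/def2-SVP in the gas phase came out 0.8 kcal/mol too high, which counts as a hit.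

On to the geometry, where you have two distances to check. The saddle point carries a single imaginary frequency of 280i cm-1. For C4-C8 the calculation has a C4-C8 distance of 1.48 Å at the product end of the path and a C4-C8 distance of 2.42 Å at the transition state. The forecast of 2.60 Å for C4-C8 came out 0.18 Å too long. Then comes C3-C1, where the optimised structures have a C3-C1 distance of 1.51 Å at the product end of the path and a C3-C1 distance of 2.57 Å at the transition state. The forecast of 2.25 Å for C3-C1 came out 0.32 Å too short. What does the imaginary mode do with these two bonds? Of the stretching of the two forming bonds in the imaginary mode, C4-C8 makes up 33%, and of the stretching of the two forming bonds in the imaginary mode, C3-C1 makes up 67%.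

How far have the bonds come at the saddle point? The charges are IAO charges and the bond orders are of Wiberg's kind, in the IAO basis, at B3LYP-D3(BJ)/def2-SVP. The forming bonds show a bond order of 0.21 for C4-C8 at the transition state and a bond order of 0.18 for C3-C1. The bonds already present in the partners show a bond order of 2.64 for C8-C1 and a bond order of 1.48 for C3-N2. Put as progress, the two forming bonds have made 18% of their change in bond order on average. The same structure has a synchronicity of 0.99 at the transition state. Follow the whole path and you see this: along the path the bonds change in one stage. The blind forecast that the transition state would be early holds: the saddle point is early.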